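`N#Cc1cccc([N:7]=[N+:4]=[N-:5])c1.COC[C:8]#[CH:9]`

Two bonds have to be made, N7-C8 and N5-C9, and the drawing marks none as broken in `N#Cc1cccc([N:7]=[N+:4]=[N-:5])c1.COC[C:8]#[CH:9]>>COC[c:8]1[n:7](-c2cccc(C#N)c2)[n:4][n:5][cH:9]1`. The azide nitrogen N7 carries the benzene ring with its cyano group, the alkyne carbon C8 carries the methoxymethyl group, and C9 is the terminal alkyne carbon with its hydrogen. The new bond N7-C8 joins the two substituted ends, and the new bond N5-C9 joins the terminal nitrogen of the azide to the terminal carbon of the alkyne. N4 remains bonded to both N7 and N5. The product holds a five-membered ring of three nitrogen atoms in a row and two carbon atoms. The step drawn here, read from left to right, is a 1,3-dipolar cycloaddition of an azide to an alkyne.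

How high is the barrier of this step? From which starting point is that height counted, and how far does the number move when the level of theory or the medium changes? Any figure needs its conventions first: unless something else is named, an energy here is an electronic energy at ωB97M-V/def2-TZVP on geometries from B3LYP-D3(BJ)/def2-SVP in the gas phase and a barrier is counted from the separated molecules. For this saddle point the calculation gives a 16.9 kcal/mol barrier in electronic energy above the separated molecules at ωB97M-V/def2-TZVP//B3LYP-D3(BJ)/def2-SVP in the gas phase.

The minimum at the reactant end of the path is the complex of the two partners, a starting point of its own. Taken from there, the same saddle point carries a 23.0 kcal/mol barrier in electronic energy above the complex of the two partners at ωB97M-V/def2-TZVP//B3LYP-D3(BJ)/def2-SVP in the gas phase. The distance between the two zeros can also be read at the level that supplied the geometries: counted from the complex of the two partners the barrier in electronic energy at B3LYP-D3(BJ)/def2-SVP in the gas phase is 8.2 kcal/mol higher than counted from the separated molecules. Keep basis-set superposition in mind: with a double-zeta basis, partners that sit close use each other's basis functions, so the complex and the saddle point both come out a few kcal/mol too low relative to the separated molecules.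

The structures now stay fixed, and only the method that evaluates their energies changes. Side by side, with the saddle point and the minima on both sides kept as optimised at B3LYP-D3(BJ)/def2-SVP, the barrier in electronic energy above the separated molecules in the gas phase comes to 9.2 kcal/mol at B3LYP-D3(BJ)/def2-SVP, 7.9 kcal/mol at B3LYP-D3(BJ)/6-31G(d), 14.1 kcal/mol at M06-2X/6-31G(d), 13.6 kcal/mol at ωB97X-D/def2-SVP and 16.9 kcal/mol at ωB97M-V/def2-TZVP. The first shift concerns the same functional in another basis set: set against B3LYP-D3(BJ)/def2-SVP, B3LYP-D3(BJ)/6-31G(d)//B3LYP-D3(BJ)/def2-SVP lowers the barrier, counted from the separated molecules, by 1.3 kcal/mol; both barriers are in electronic energy in the gas phase. Another functional appears in the next comparison: set against B3LYP-D3(BJ)/def2-SVP, M06-2X/6-31G(d)//B3LYP-D3(BJ)/def2-SVP raises the barrier, counted from the separated molecules, by 4.9 kcal/mol; both barriers are in electronic energy in the gas phase. A third functional, on the basis set of the geometries, closes the series: set against B3LYP-D3(BJ)/def2-SVP, ωB97X-D/def2-SVP//B3LYP-D3(BJ)/def2-SVP raises the barrier, counted from the separated molecules, by 4.4 kcal/mol; both barriers are in electronic energy in the gas phase.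

The medium comes last, with two continuum models for each of two solvents. The first solvent enters through one model: at B3LYP-D3(BJ)/def2-SVP, in electronic energy, a conductor-like polarizable continuum model of acetonitrile in place of the gas phase raises the barrier, counted from the separated molecules, by 2.9 kcal/mol. Its second model gives a further value: at B3LYP-D3(BJ)/def2-SVP, in electronic energy, the SMD (solvation model based on density) continuum model of acetonitrile in place of the gas phase raises the barrier, counted from the separated molecules, by 1.7 kcal/mol. The other solvent is treated in the same way: at B3LYP-D3(BJ)/def2-SVP, in electronic energy, a conductor-like polarizable continuum model of toluene in place of the gas phase raises the barrier, counted from the separated molecules, by 1.6 kcal/mol. Its second model completes the set: at B3LYP-D3(BJ)/def2-SVP, in electronic energy, the SMD (solvation model based on density) continuum model of toluene in place of the gas phase moves the barrier, counted from the separated molecules, by 0.3 kcal/mol: the two values count as about the same.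

There remains the place where the step leads. The path ends with a -66.1 kcal/mol reaction energy in electronic energy between the minima at the two ends of the path at B3LYP-D3(BJ)/def2-SVP in the gas phase. The step has a -67.4 kcal/mol reaction energy in electronic energy between the minima at the two ends of the path at ωB97M-V/def2-TZVP//B3LYP-D3(BJ)/def2-SVP in the gas phase.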